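What did the forecaster have in front of it? Only drawings, the list of bonds that change, and the questions. It had no energy, no length and no geometry from any calculation. I start where it started.

The reactant is `[OH:3][CH2:4][C@H:7]1C[C@H]1O`. It has a three-membered carbon ring. One ring carbon bears a hydroxyl group. Its neighbour C7 bears a hydroxymethyl group, made of C4, O3 and the former H3. The products are `OC1C[CH2:7]1` and `[CH2:4]=[O:3]`. I go through the bonds. C4-C7 breaks. O3-H3 breaks. C7-H3 forms. O3-C4 rises to a double bond. The labelled reaction is `O[C@@H]1C[C@@H:7]1[CH2:4][OH:3]>>OC1C[CH2:7]1.[O:3]=[CH2:4]`. The reacting atoms C7, C4, O3 and H3 make a ring of four atoms at the transition state. That much anyone can read.

Now the forecaster's reasoning. The forecaster reasoned that a hydrogen bridging across so small a ring of reacting atoms would be poorly aligned. It thought that the leaving fragment would get its double bond only when the carbon-carbon bond was almost gone. The forecaster judged that the ring carbon C7 would not stabilise developing negative or radical character especially well. The remote hydroxyl group was thought to be too distant to take part. From these points it expected a very high barrier. The forecaster assumed that the step would cost energy overall, and it inferred that the transition state should therefore be late. It pictured the hydrogen already moved toward carbon, with O3-H3 expected to be stretched and C7-H3 expected to be nearly as short.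

I commit to geometry before energy. I take the hydrogen's new partner. The optimised saddle point has a C7-H3 distance of 1.32 Å at the transition state, against a C7-H3 distance of 1.09 Å at the product end of the path. The blind forecast of 1.35 Å for C7-H3 at the transition state was 0.03 Å too long, which counts as a hit.

Next, the hydrogen's old partner. The starting minimum has an O3-H3 distance of 0.97 Å at the reactant end of the path. At the saddle point I find an O3-H3 distance of 1.38 Å at the transition state. On this second length, the forecast of 1.30 Å for O3-H3 was 0.08 Å too short, which counts as a hit.

The carbon-carbon bond comes next. It goes from a C4-C7 distance of 1.52 Å at the reactant end of the path to a C4-C7 distance of 1.90 Å at the transition state.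

What moves at the saddle point? The structure has a single imaginary frequency of 2062i cm-1. Within that mode, C7-H3 makes up 53% of the stretching of the three forming and breaking bonds in the imaginary mode, and O3-H3 makes up 46% of the stretching of the three forming and breaking bonds in the imaginary mode. For the remaining bond, C4-C7 makes up 1% of the stretching of the three forming and breaking bonds in the imaginary mode.

Now I need an energy, and a convention for it: the level is ωB97M-V/def2-TZVP//B3LYP-D3(BJ)/def2-SVP in the gas phase and the energies are given in electronic energy, unless something else is named; a barrier is counted from the minimum at the reactant end of the path. The climb comes out as a barrier of 92.4 kcal/mol in electronic energy above the minimum at the reactant end of the path at ωB97M-V/def2-TZVP//B3LYP-D3(BJ)/def2-SVP in the gas phase. The blind forecast of 75.0 kcal/mol for the barrier in electronic energy above the minimum at the reactant end of the path at ωB97M-V/def2-TZVP//B3LYP-D3(BJ)/def2-SVP in the gas phase was 17.4 kcal/mol too low. The step ends with an 18.1 kcal/mol reaction energy in electronic energy between the minima at the two ends of the path at ωB97M-V/def2-TZVP//B3LYP-D3(BJ)/def2-SVP in the gas phase.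

One question is left. Where on the path does the saddle point sit? For that I need bond orders, with a note on what they are: the charges are IAO charges and the bond orders are of Wiberg's kind, in the IAO basis, at B3LYP-D3(BJ)/def2-SVP. I go bond by bond. O3-H3 has covered 76% of the way to its product bond order at the transition state. C4-C7 has covered 52% of the way to its product bond order. C7-H3 has covered 35% of the way to its product bond order. Over the set, the three forming and breaking bonds have made 54% of their change in bond order on average. As for the placement, the blind forecast that the transition state would be late does not hold: the transition state is central.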